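Let us start with what the forecaster could see and what was hidden. On the board are the two drawn molecules, the list of bonds that change, the level and the medium; no computed number was available. To name things, partner A is `[CH2:7]=[N+:2](C)[N-:5]C(C)=O`, which bears N2, N5 and C7, and partner B is `[CH2:1]=[CH:3]C(=O)OC`, which bears C1 and C3. Reading the drawings, C7 is a methylene carbon doubly bonded to the cationic N2, and N2 is bonded to the anionic N5, which carries an acetyl group. In partner B the methylene C1 is doubly bonded to C3, and C3 carries the methyl ester. C7-C1 forms and N5-C3 forms, so a five-membered ring with two neighbouring nitrogens closes in the product `COC(=O)[C@H]1CCN(C)N1C(C)=O`. The arrangement at the saddle point is endo, with the ester carbonyl s-cis to the reacting double bond of partner B.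

Now the reasoning from the drawings alone. The forecaster reasoned that the acetyl group spreads the negative charge of N5 into its carbonyl, and it reasoned that this would make partner A a sluggish nucleophile. The forecaster thought that the ester concentrates the empty orbital of partner B on the unsubstituted end. It expected the carbon end of partner A to do the early work, so that the carbon-carbon contact should be the tighter of the two at the saddle point. The nitrogen-carbon contact was expected to stay longer, since the forecaster pictured the nitrogen as tied up by its acetyl group. For the energy, the forecaster judged the climb to be moderate, and it thought that the stabilised partner A would push it somewhat above the easiest cases. As to the place of the saddle point, the forecaster guessed central.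

We turn to the optimised saddle point, and begin with geometry. It has a single imaginary frequency of 320i cm-1, and C7-C1 makes up 86% of the stretching of the two forming bonds in the imaginary mode. The carbon-carbon contact comes out as C7-C1 at 2.11 Å at the transition state. The forecast of 2.15 Å for C7-C1 is 0.04 Å longer than the calculated value and counts as a hit. The other contact is N5-C3 at 2.41 Å. For this nitrogen-carbon distance, the forecast of 2.40 Å for N5-C3 is 0.01 Å shorter than the calculated value and counts as a hit.

How far have the bonds come? One convention is needed here: by bond order is meant the Wiberg bond order in the IAO basis, by charge the IAO charge, at B3LYP-D3(BJ)/def2-SVP. In the calculation, C7-C1 stands at 41% of its change in bond order at the transition state, while N5-C3 stands at 21% of its change in bond order. We also note that on average the two forming bonds stand at 31% of their change in bond order. On the place of the saddle point along the path, the blind forecast that the transition state would be central does not hold: this is an early transition state.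

What remains is the height. Our convention for energies: unless something else is named, an energy here is an electronic energy at ωB97M-V/def2-TZVP on geometries from B3LYP-D3(BJ)/def2-SVP in the gas phase, and a barrier is counted from the complex of the two partners. At the geometry's own level we can split the cost, and the electronic distortion energy of partner A at B3LYP-D3(BJ)/def2-SVP in the gas phase, 14.0 kcal/mol, is larger than that of partner B, 6.8 kcal/mol. Set against that is an electronic interaction energy of -21.6 kcal/mol between the two distorted partners at the transition state at B3LYP-D3(BJ)/def2-SVP in the gas phase. The functionals spread out: with the saddle point and the minima on both sides kept as optimised at B3LYP-D3(BJ)/def2-SVP, the barrier in electronic energy above the complex of the two partners in the gas phase comes to 7.7 kcal/mol at B3LYP-D3(BJ)/def2-SVP, 5.1 kcal/mol at PBE0-D3(BJ)/def2-SVP, 6.8 kcal/mol at PBE0-D3(BJ)/def2-TZVP, 9.1 kcal/mol at ωB97X-D/def2-SVP and 11.9 kcal/mol at ωB97M-V/def2-TZVP. The blind forecast of 12.5 kcal/mol for the barrier in electronic energy above the complex of the two partners at ωB97M-V/def2-TZVP//B3LYP-D3(BJ)/def2-SVP in the gas phase lies 0.6 kcal/mol over the calculated value and counts as a hit.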